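`CC(C)C[CH2:3][CH2:6][Se@@:5](C)=[O:7]`

Selenium Se5 carries a methyl group, the oxygen O7 and the methylene carbon C6, and the adjacent carbon C3 carries H3, a second hydrogen and an isobutyl group: `CC(C)C[CH2:3][CH2:6][Se@@:5](C)=[O:7]>>CC(C)C[CH:3]=[CH2:6].C[Se:5][OH:7]`. As drawn, from left to right, this step is a selenoxide syn elimination. The reactant `CC(C)C[CH2:3][CH2:6][Se@@:5](C)=[O:7]` has Se5 drawn as a stereocentre. Hydrogen H3 passes from C3 to O7: the C3-H3 bond breaks and the H3-O7 bond forms. The C6-Se5 bond breaks in the same step, Se5-O7 drops to a single bond, and C3-C6 rises to a double bond. One molecule gives two products. The alkene `[CH2:6]=[CH:3]CC(C)C` has C6 as its terminal methylene end and C3 as the carbon bearing the isobutyl group. The selenenic acid `C[Se:5][OH:7]` has Se5 bonded to the methyl group and to O7, and O7 bonded to the former H3. The barriers told here are electronic energies, all at B3LYP-D3(BJ)/def2-SVP; a solvent model enters by single points alone, on the geometries optimised in the gas phase; a barrier is counted from the reactant at its lowest located minimum. For this step the calculation gives a barrier of 21.7 kcal/mol in a conductor-like polarizable continuum model of acetonitrile and of 21.4 kcal/mol in the SMD (solvation model based on density) continuum model of acetonitrile; that makes a shift of -0.3 kcal/mol. In the class as counted, 148 steps, the shifts centre on a median of -0.4 kcal/mol, with eight of ten inside -0.7 kcal/mol to -0.1 kcal/mol; this step, itself counted, lies within that span. When a further step of the class is taken up, to get the barrier in the SMD model of acetonitrile, take 0.4 kcal/mol off the one in the conductor-like model of acetonitrile, plus or minus 0.3 kcal/mol, the span's greatest distance from the median; the margin tells how well the one model's barrier can stand in for the other's, nothing on either model's accuracy; at 0.3 kcal/mol the margin is over half of the median's 0.4 kcal/mol: the rule says which way the barrier shifts rather than how far. Taking this step as the case, 21.7 kcal/mol less 0.4 kcal/mol is 21.3 kcal/mol, and the calculation in the SMD model of acetonitrile has 21.4 kcal/mol, and that leaves 0.1 kcal/mol, inside the margin; the barrier in the conductor-like model of acetonitrile, left as it is, lies 0.3 kcal/mol from the value computed in the SMD model of acetonitrile. On the same geometries the more reliable ωB97M-V/def2-TZVP puts this step's gas-phase barrier 7.7 kcal/mol higher than B3LYP-D3(BJ)/def2-SVP does.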